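What happens to the computed barrier of each of two reactions on the way from the electronic energy through zero-point energy and enthalpy to the free energy?

The first reaction starts from `C/[N:8]=[C:10](N)/[C:1](C)=[CH:7]/O`, the second reaction from `[H]/[C-:4]=[O+:12]/[H]` and `C=C[O:3][C:9](=C)C`.

The starting molecule of the first reaction is an open chain. N8 carries a methyl group and is doubly bonded to C10. C10 bears an amino group and is singly bonded to C1. C1 bears a methyl group and is doubly bonded to C7, and C7 carries one hydrogen and a hydroxyl group. The four labelled atoms make a chain with N8 at one end and C7 at the other, in which a double, a single and a double bond alternate. The product is `C[N:8]1[C:10](N)=[C:1](C)[C@@H:7]1O`. The two chain ends are joined: C7-N8 forms. C1-C7 drops to a single bond, C10-C1 rises to a double bond, and C10-N8 drops to a single bond. One bond forms and none breaks. The product holds a four-membered ring that was absent at the start. In it the nitrogen has three single bonds, to its methyl group and to two ring carbons, and the carbon with the hydroxyl group has become a stereocentre with four single bonds. The amino group, the hydroxyl group and both methyl groups stay where they were. At the transition state the reacting atoms form a ring of four atoms.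

The second reaction brings two molecules together. One of them has two atoms besides hydrogen, C4 and O12, joined by a double bond as drawn; each carries one hydrogen, C4 is drawn with a formal negative charge and O12 with a formal positive one. The other molecule is an ether. Its oxygen O3 links a vinyl group to C9, and C9 bears a methyl group and a double bond to a terminal methylene group. The product is `C=C[O:3][CH:4]([OH:12])[C:9](=C)C`. C4 has moved in between O3 and C9: C4-C9 forms, C4-O3 forms, and C9-O3 breaks. C4-O12 drops to a single bond, and the formal charges are gone. Two bonds form and one breaks. In the product C4 has four single bonds: to its hydrogen, to the hydroxyl oxygen O12, to the ether oxygen O3 and to C9. The vinyl group on O3 and the methyl and methylene groups on C9 are untouched. The product is an open chain. At the transition state three of the four labelled atoms form a ring, and one bond that changes lies outside it.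

Read side by side, both reactions end in one molecule, and in both a carbon that carries a hydrogen and an oxygen ends with four single bonds, one of them to a hydroxyl group. The differences are several. The first reaction has nitrogen among its reacting atoms, the second has oxygen and carbon alone. The first reaction closes a ring and keeps every bond of its chain; the second reaction cuts a carbon-oxygen bond and leaves an open chain. The second reaction starts with formal charges, and the first reaction has none at either end.

On the count of molecules and on hydrogen, two molecules go into the second reaction, one into the first reaction; in neither is a hydrogen among the atoms whose bonds form or break.

Now the barriers. The first reaction's barriers are counted from the minimum at the reactant end of the path, the second's from the separated molecules; all stand at ωB97M-V/def2-TZVP on geometries from B3LYP-D3(BJ)/def2-SVP in the gas phase. Zero-point and thermal terms come from the frequencies at B3LYP-D3(BJ)/def2-SVP, at 298.15 K. The first reaction's barrier in kcal/mol: electronic energy 36.9; with zero-point energy 36.0; enthalpy 35.7; free energy (harmonic, 1 atm) 36.5; free energy (low modes after Grimme, 1 M) 36.3. For the second reaction, in kcal/mol: 26.2 in electronic energy, 26.6 with zero-point energy, 26.0 as an enthalpy, 38.0 as a free energy (harmonic, 1 atm), 36.3 as a free energy (low modes after Grimme, 1 M).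

What does zero-point energy do to each barrier? In the calculation, zero-point energy shifts the first reaction's barrier by -0.9 kcal/mol and the second reaction's by +0.4 kcal/mol; 1.3 kcal/mol lies between the two steps, and the lower one is the first reaction's. Which single step is the largest in each reaction? The largest single step in size is zero-point energy in the first reaction, -0.9 kcal/mol, and the entropy term in the second, +12.0 kcal/mol. How far does the step from enthalpy to free energy move each barrier? Going from enthalpy to free energy (harmonic, 1 atm) moves the second reaction's barrier by +12.0 kcal/mol and the first reaction's by +0.8 kcal/mol: the second reaction's step is the higher by 11.2 kcal/mol. The last kind of energy stands at another standard state. Moving the standard state from 1 atm to 1 M lowers the free-energy barrier by 1.9 kcal/mol at 298.15 K (RT ln 24.46) where two molecules become one saddle point, as in the second reaction, and leaves it as it is where one species goes in, as in the first reaction. Where does this leave the two barriers against each other? By the computed values, in electronic energy the first reaction's barrier is the higher by 10.7 kcal/mol; in free energy (low modes after Grimme, 1 M) the two are equal: the gap has closed. Is the step from enthalpy to free energy in this pair a single case? As in 100 of 100 pairs of this kind, the reaction from two molecules has the higher step from enthalpy to free energy. Where two molecules must meet, the saddle point has less freedom of motion than the separate molecules; the entropy lost, times the temperature, adds to the free-energy barrier.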